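`O=C(C[CH2:7][c:5]1[n:3][o:8][c:6](=O)[o:9]1)C(F)(F)F`

The ring carbon C5 is bonded to the methylene C7. C7 is bonded to a second methylene, and that methylene is bonded to the carbonyl carbon of a trifluoromethyl ketone. Next to C5 in the ring sit N3 and O9. N3 is bonded to O8, and O8 and O9 are both bonded to C6, which carries a carbonyl oxygen. The ring itself has five atoms.

The reaction as drawn is `O=C(C[CH2:7][c:5]1[n:3][o:8][c:6](=O)[o:9]1)C(F)(F)F>>O=C(C[CH2:7][N:3]=[C:5]=[O:9])C(F)(F)F.O=[C:6]=[O:8]`.

As drawn, from left to right, this step is a loss of carbon dioxide from a dioxazolone to an isocyanate (the Lossen type).

Reading across the arrow, C7-N3 forms, while C7-C5, N3-O8 and C6-O9 break. C5-O9 and O8-C6 rise to double bonds. C6 leaves with O8 and its carbonyl oxygen as carbon dioxide, while C5 keeps N3 and O9 in the isocyanate.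

The forecaster reasoned that C7 would migrate unwillingly as a primary alkyl group, and it expected the barrier to carry that cost. The forecaster argued that C7 would stay partly bonded to C5 while it began to bond to N3. The forecaster concluded that C7-N3 would register before C7-C5. The forecaster reasoned that N3-O8 would be the weakest ring bond. The forecaster pictured a transition state dominated by the stretch of N3-O8 with the migration only beginning, and it judged that transition state to be central overall. The forecaster expected ring opening to be largely done at that point, with the shift of C7 and the release of carbon dioxide coming in the descent. That would make a path in two stages through a single transition state.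

For what comes now, energies are given in electronic energy at B3LYP-D3(BJ)/def2-SVP in the gas phase, unless something else is named, and a barrier is counted from the minimum at the reactant end of the path, and by bond order is meant the Wiberg bond order in the IAO basis.

Along the climb, the atoms to watch are C6, O9, N3 and O8: 25% into the stretch of the path in which the bonds change, the electronic energy at B3LYP-D3(BJ)/def2-SVP in the gas phase stands at 32.5 kcal/mol above the minimum at the reactant end of the path; C7-N3 is 2.32 Å long (bond order 0.04), C7-C5 is 1.53 Å long (0.93), N3-O8 is 1.69 Å long (0.67), C6-O9 is 2.01 Å long (0.35).

Where does the transition state lie? The transition state lies at 41% of the stretch of the path in which the bonds change. As to its place on the path, the blind forecast that the transition state would be central holds: judged by how far the bond changes have come, the transition state is central.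

How high is that point? The climb comes out as a 38.3 kcal/mol barrier in electronic energy above the minimum at the reactant end of the path at B3LYP-D3(BJ)/def2-SVP in the gas phase. Beside it stands a 41.5 kcal/mol barrier in electronic energy above the minimum at the reactant end of the path at ωB97M-V/def2-TZVP//B3LYP-D3(BJ)/def2-SVP in the gas phase. The blind forecast of 36.0 kcal/mol for the barrier in electronic energy above the minimum at the reactant end of the path at B3LYP-D3(BJ)/def2-SVP in the gas phase was 2.3 kcal/mol too low.

Do the bonds change together or one after the other? Along the path C6-O9 changes before C7-N3, and along the path C6-O9 changes before C7-C5. Likewise, along the path N3-O8 changes before C7-N3, and along the path C7-C5 lags behind N3-O8.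

For the two bonds at C7, C7-C5 reaches half of its change at 62% of the stretch of the path in which the bonds change, and C7-N3 reaches half of its change at 67% of that stretch. The blind forecast that C7-N3 would change before C7-C5 along the path stays open: the calculation does not settle it. For the shape of the path, the forecast that the path would run in two stages does not hold: along the path the bonds change in one stage.

Beyond the saddle point, the bond to look at is C7-N3: 99% into the stretch of the path in which the bonds change, the electronic energy at B3LYP-D3(BJ)/def2-SVP in the gas phase stands at 14.0 kcal/mol below the minimum at the reactant end of the path; C7-N3 is 1.54 Å long (bond order 0.87), C7-C5 is 2.05 Å long (0.08), N3-O8 is 2.75 Å long (0.00), C6-O9 is 2.60 Å long (0.01).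

The point at 99% of that stretch is not the path's end: its energy stands 30.7 kcal/mol above the minimum at the product end of the path. The step has a -44.7 kcal/mol reaction energy in electronic energy between the minima at the two ends of the path at B3LYP-D3(BJ)/def2-SVP in the gas phase.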